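The forecaster could see the drawn structures and had the changing bonds in front of it; no number of the calculation reached it. The step in question is `CC(C)[C@H:1]([CH:4]=[CH2:3])[O:6][C:5](C)=[NH:9]>>CC(C)/[CH:1]=[CH:4]\[CH2:3][NH:9][C:5](C)=[O:6]`. In the reactant, C1 carries an isopropyl group, the oxygen O6 and a vinyl unit made of C4 and C3. O6 is joined to C5, which bears a methyl group and a double bond to N9. Across the arrow, N9-C3 forms and O6-C1 breaks. C1-C4 rises to a double bond while C4-C3 drops to a single bond. C5-O6 rises to a double bond and N9-C5 drops to a single bond.

The step drawn here, read from left to right, is a [3,3]-sigmatropic rearrangement of an allylic imidate to an amide (the Overman type).

What could be reasoned from the drawing alone? The forecaster reasoned that breaking a strong carbon-oxygen single bond would demand a good deal of energy. The forecaster reasoned that an imidate with no electron-withdrawing group on C5 would rearrange slowly. It also reasoned that the cis alkene of the product would force the isopropyl group on C1 into a pseudoaxial position. That position should add to the barrier. For the geometry, the forecaster expected both partial bonds to be long and comparable. The breaking bond should run somewhat ahead of the forming one. The strong driving force should pull the transition state a little toward the reactant side. The forecaster concluded that the transition state would be central.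

What has to be known to test any of this? The height of the climb comes before everything else, and it needs a stated yardstick. The level is PBE0-D3(BJ)/def2-TZVP//B3LYP-D3(BJ)/def2-SVP in the gas phase, the energies are given in electronic energy and a barrier is counted from the reactant at its lowest located minimum, unless something else is named. The calculation gives a barrier that comes to 39.4 kcal/mol above the reactant at its lowest located minimum, in electronic energy at PBE0-D3(BJ)/def2-TZVP//B3LYP-D3(BJ)/def2-SVP in the gas phase. The blind forecast of 31.0 kcal/mol for the barrier in electronic energy above the reactant at its lowest located minimum at PBE0-D3(BJ)/def2-TZVP//B3LYP-D3(BJ)/def2-SVP in the gas phase proved 8.4 kcal/mol too low.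

How do the two ends of the step compare? They stand apart by a reaction energy of -17.4 kcal/mol between the reactant and the product, each at its lowest located minimum, in electronic energy at PBE0-D3(BJ)/def2-TZVP//B3LYP-D3(BJ)/def2-SVP in the gas phase.

Is the top of the climb a genuine saddle point? The optimised structure has a single imaginary frequency of 455i cm-1. The path runs in one stage. The reacting atoms form a ring of six atoms at the transition state, and its shape is a chair. What moves in the imaginary mode? Of the stretching of the two forming and breaking bonds in the imaginary mode, N9-C3 makes up 51%.

Now the partial bonds, each against its own reference. The new bond ends up with N9-C3 measuring 1.45 Å at the product end of the path. The saddle point has N9-C3 measuring 2.16 Å at the transition state. The forecast of 2.20 Å for N9-C3 proved 0.04 Å too long, which counts as a hit. The bond being broken sets out with O6-C1 measuring 1.43 Å at the reactant end of the path. Then comes O6-C1 measuring 1.94 Å at the transition state. The forecast of 1.98 Å for O6-C1 proved 0.04 Å too long, which counts as a hit.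

Lengths give distances; how far has each bond actually changed? That question needs a measure of bonding, and here the bond orders are of Wiberg's kind, in the IAO basis and the charges are IAO charges, at B3LYP-D3(BJ)/def2-SVP. The two reacting bonds show a bond order of 0.32 for N9-C3 at the transition state and a bond order of 0.41 for O6-C1. What of the other bonds in the ring? The allyl part carries a bond order of 1.34 for C1-C4 and a bond order of 1.53 for C4-C3. The imidate part carries a bond order of 1.33 for C5-O6 and a bond order of 1.56 for N9-C5.

Does charge move on the oxygen and the nitrogen? The calculation sets O6 with a charge of -0.35 e at the reactant end of the path beside O6 with a charge of -0.47 e at the transition state. On the other side of the ring stands N9 with a charge of -0.51 e at the reactant end of the path beside N9 with a charge of -0.46 e at the transition state.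

One question remains: where on the path does the saddle point lie? N9-C3 stands at 33% of its change in bond order, and O6-C1 stands at 56% of its change in bond order. On average the two forming and breaking bonds stand at 44% of their change in bond order. At the transition state, O6-C1 is further along than N9-C3. The blind forecast that the transition state would be central holds: the saddle point is central.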